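`C/[C:7](C(=O)C(F)(F)F)=[S+:5]\[O-:9].C[C:1]#[C:6]c1ncco1`

Look at the ring of five atoms in which the bonds change: C7, S5, O9, C1 and C6. Here is the reaction as drawn: `C/[C:7](C(=O)C(F)(F)F)=[S+:5]\[O-:9].C[C:1]#[C:6]c1ncco1>>C[C@:7]1(C(=O)C(F)(F)F)[S:5][O:9][C:1](C)=[C:6]1c1ncco1`. The step drawn here, read from left to right, is a 1,3-dipolar cycloaddition of a sulfine (a thiocarbonyl oxide) to an alkyne. This sulfine has two forms, and this step starts from the one with the larger group on carbon across from the oxygen; its barrier and reaction energy count from that form alone.

Start with the sulfine, `C/[C:7](C(=O)C(F)(F)F)=[S+:5]\[O-:9]`. You can see that C7 carries a methyl group and a carbonyl group that bears a trifluoromethyl group. C7 is double-bonded to S5, which holds the formal positive charge, and O9 on S5 holds the formal negative charge. Now take the alkyne, `C[C:1]#[C:6]c1ncco1`. A triple bond joins C1 and C6. C1 carries a methyl group, and C6 carries a five-membered ring with one nitrogen and one oxygen in it.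

Which atom meets which? Read the labels on the right-hand side, `C[C@:7]1(C(=O)C(F)(F)F)[S:5][O:9][C:1](C)=[C:6]1c1ncco1`. Two bonds form: C7-C6, to the carbon with the ring, and O9-C1, to the carbon with the methyl group. C7 is joined to S5, S5 to O9, and C1 to C6, so a five-membered ring closes. C7-S5 drops to a single bond. C6-C1 is drawn triple on the left and double on the right. The formal charges on S5 and O9 are gone from the drawing on the right, and the carbonyl group stays outside the ring on C7.

You now need a word on how to read the numbers to come: unless the sentence names something else, read every energy as electronic energy at B3LYP-D3(BJ)/def2-SVP in the gas phase and every barrier as measured from the complex of the two partners. And a second convention: bond orders are Wiberg bond orders in the IAO basis and charges are IAO charges.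

The path runs in one stage. Where does the transition state lie? The transition state is reached at 40% of the stretch of the path in which the bonds change. How would you grade it? Judged by how far the bond changes have come at the transition state, 31% on average (under 40% early, over 60% late), the transition state is early; the per cent of the stretch says where it lies on the way, which is another measure. The carbonyl group on C7 is s-cis there: its oxygen stands on the same side of its bond to C7 as the double bond C7-S5.

How high does the path climb at that point? The calculation gives a barrier of 24.2 kcal/mol at B3LYP-D3(BJ)/def2-SVP in the gas phase, in electronic energy, above the complex of the two partners. Beside it stands a barrier of 29.8 kcal/mol at ωB97M-V/def2-TZVP//B3LYP-D3(BJ)/def2-SVP in the gas phase, in electronic energy, above the complex of the two partners.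

Where do C7-C6 and O9-C1 stand at the next stop on the path? 50% of the way along the stretch of the path in which the bonds change, the electronic energy at B3LYP-D3(BJ)/def2-SVP in the gas phase lies 22.8 kcal/mol above the complex of the two partners; C7-C6 measures 2.11 Å (bond order 0.46), O9-C1 measures 2.00 Å (0.44). And what do you find for the same two bonds close to the end of the stretch? 97% of the way along that stretch, the energy lies at -25.1 kcal/mol; C7-C6 measures 1.65 Å (bond order 0.92), O9-C1 measures 1.43 Å (1.02).

The path goes on beyond the point at 97% of that stretch: the energy there is still 25.0 kcal/mol above the minimum at the product end of the path. For the whole step the calculation finds a -50.1 kcal/mol reaction energy at B3LYP-D3(BJ)/def2-SVP in the gas phase, in electronic energy, between the minima at the two ends of the path. The def2-SVP basis is too small for the bonds of oxidised sulfur. B3LYP-D3(BJ)/def2-SVP puts this step's reaction energy too low: on the same geometries ωB97M-V/def2-TZVP gives -45.4 kcal/mol.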